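`C1C[C@H:8]2[N:3]=[N:4][C@@H:2]1[CH:9]=[N:7]2>>C1C[CH:8]=[N:7][CH:9]=[CH:2]1.[N:4]#[N:3]`

`CS[C@H]1C[C@@H:8]2[N:3]=[N:4][C@H:2]1[CH:9]=[N:7]2>>CS[C@H]1C[CH:8]=[N:7][CH:9]=[CH:2]1.[N:4]#[N:3]`

As drawn, from left to right, either reaction is a retro-Diels-Alder loss of dinitrogen from the bridged adduct of an azine and an alkene or allene.

The single change between the two structures is on one carbon of the two-carbon bridge: the hydrogen member has a plain hydrogen there, and the methylthio member has a methylthio group, joined through its sulfur. That bridge carbon is bonded directly to C2, so the group sits next to a reacting atom and stands on none of the reacting atoms itself. Each reactant is a bicyclic cage with two bridgehead carbons, C2 and C8, joined by three bridges of two atoms each. One bridge is the nitrogen pair N4 and N3, one is the C9-N7 double bond, with C9 on C2 and N7 on C8, and the third is the two-carbon bridge. Two bonds break, C2-N4 and N3-C8, and no new bond forms between atoms that were apart. C2-C9 rises to a double bond, C8-N7 rises to a double bond, N3-N4 rises to a triple bond, and N7-C9 drops to a single bond. The products are dinitrogen, from N3 and N4, and a six-membered ring of C2, C9, N7, C8 and the two bridge carbons, where the methylthio member keeps its group on the carbon next to C2.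

One set of geometries, from B3LYP-D3(BJ)/def2-SVP, serves both levels; electronic energy and the gas phase apply to every barrier here; both members' barriers are counted from the reactant at its lowest located minimum; gaps of 1.0 kcal/mol or less are left uncalled.

For the hydrogen member the barrier at B3LYP-D3(BJ)/def2-SVP is 7.7 kcal/mol, for the methylthio member it is 6.5 kcal/mol, a gap of 1.2 kcal/mol with the methylthio member as the lower.

At B3LYP-D3(BJ)/def2-TZVP the barrier is 6.6 kcal/mol for the hydrogen member and 5.3 kcal/mol for the methylthio member, a gap of 1.3 kcal/mol with the methylthio member as the lower.

The change from B3LYP-D3(BJ)/def2-SVP to B3LYP-D3(BJ)/def2-TZVP moves the hydrogen member's barrier by -1.1 kcal/mol and the methylthio member's by -1.2 kcal/mol: the gap (the methylthio member's barrier less the hydrogen member's) goes from -1.2 kcal/mol to -1.3 kcal/mol and so moves by 0.1 kcal/mol.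

With 416 pairs of 385 reactions of this class counted, a barrier's move has a median size of 1.3 kcal/mol, a gap's move one of 0.1 kcal/mol, and eight of ten gaps move by no more than 0.3 kcal/mol; 71 of the pairs have a gap that is called at B3LYP-D3(BJ)/def2-SVP: at B3LYP-D3(BJ)/def2-TZVP the order is kept in 55 of these, turned round in none and too close to call in 16; the class's count takes in this pair too.

With a further pair of the class in view, carry the gap over from B3LYP-D3(BJ)/def2-SVP to B3LYP-D3(BJ)/def2-TZVP unchanged and allow 0.3 kcal/mol, which covers eight cases of ten; a single barrier is another matter: its median move, 1.3 kcal/mol, is at least twice the gap's, 0.1 kcal/mol; the 0.3 kcal/mol comes from the spread of the gaps' moves and says nothing of the error of either level.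

This pair's own move of the gap, 0.1 kcal/mol, lies within the 0.3 kcal/mol that covers eight cases of ten; the order of the two holds, with the methylthio member the lower at B3LYP-D3(BJ)/def2-SVP as at B3LYP-D3(BJ)/def2-TZVP.

How often such an estimate holds was counted on some computed cases of the class; for further cases it may hold less often.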